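`c1ccc([N-:6][N+:9]#[CH:2])cc1.Fc1ccc([C:8]#[CH:3])cc1`

A phenyl ring sits on N6 of `c1ccc([N-:6][N+:9]#[CH:2])cc1`, and N6 carries the formal negative charge. Its neighbour N9 carries the formal positive charge and has no group of its own. N9 is triple-bonded to C2, which bears one hydrogen. This molecule is an open chain of three reacting atoms, N6, N9 and C2, with a phenyl ring at the nitrogen end and a hydrogen at the carbon end. Its partner, `Fc1ccc([C:8]#[CH:3])cc1`, has a carbon-carbon triple bond with two different ends: C8 bears a phenyl ring with fluorine at the position opposite the attachment, and C3 bears one hydrogen. The two molecules join end to end. C2-C3 forms between the two carbons that bear hydrogen, and N6-C8 forms between the two atoms that bear the aryl rings. In the same step the triple bonds C2-N9 and C3-C8 drop to double bonds. No atom leaves. The product, `Fc1ccc(-[c:8]2[n:6](-c3ccccc3)[n:9][cH:2][cH:3]2)cc1`, has a new ring of five atoms and no formal charges. In that ring N9 stands between N6 and C2 with no group on it, and the aryl-bearing atoms N6 and C8 are neighbours.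

For this reaction's class there is a card (a summary in numbers, counted over reactions of one class), made from 31 reactions that we computed ourselves; as drawn, each is a 1,3-dipolar cycloaddition of a nitrile imine to an alkyne; without exception they pair a nitrile imine with a terminal alkyne; of each the card counts the path that bonds the substituted carbon of the alkyne to the nitrogen end of the dipole; in all they have 17 to 23 non-hydrogen atoms. Energies are electronic energies at ωB97M-V/def2-TZVP//B3LYP-D3(BJ)/def2-SVP in the gas phase; a barrier counts from the separated molecules. The card's barriers have a median of 3.2 kcal/mol; eight of ten lie between 1.7 kcal/mol and 7.0 kcal/mol. The card checks itself: one member is left out and estimated by the median of the rest, and so each in turn; the mean miss is 2.1 kcal/mol, and for 55% of the members the estimate comes within two kcal/mol. The other members' median gives this reaction 3.2 kcal/mol. This reaction's barrier from the calculation itself is 6.5 kcal/mol. This barrier lies inside the span in which eight of ten of the card's barriers lie. Estimate and calculation lie 3.3 kcal/mol apart, the estimate too low; on the mean the card errs by 2.1 kcal/mol, so this miss is the larger. At the saddle point, C2-C3: between 2.26 Å and 2.34 Å in eight of ten of the card's reactions, 2.30 Å by the card's estimate, 2.24 Å in the calculation; N6-C8: between 2.55 Å and 2.81 Å in eight of ten of the card's reactions, 2.67 Å by the card's estimate, 2.74 Å in the calculation.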